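Let me read the two molecules as drawn. One is ketene, `[CH2:8]=[C:2]=O`. C2 is its central carbon. It carries an oxygen and sits next to C8, the methylene end, and C8 bears two hydrogens. The other is `[O:1]=[C:4]=CF`, also a ketene. C4 is its central carbon, and O1 is the oxygen on C4. Next to C4 stands a carbon with a fluorine and one hydrogen. C2 and C4 are each drawn with two double bonds, one to carbon and one to oxygen.

Now the product, `O=[C:2]1[CH2:8]/[C:4](=C\F)[O:1]1`. I walk round its ring: C2, C8, C4, O1, and back to C2. This ring has four members. C2 keeps its double bond to its own oxygen, and that oxygen stays outside the ring. C4 keeps its double bond to the carbon that bears the fluorine, and that carbon stays outside the ring too.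

The step drawn here, read from left to right, is a [2+2] cycloaddition of two ketenes to a 4-alkylidene beta-lactone (the diketene type).

Which bonds must change? Two bonds form: C8-C4 and C2-O1. C8-C2 drops to a single bond. C4-O1 drops to a single bond. So the two partners are used differently. One brings its carbon-carbon double bond to the ring, the other its carbon-oxygen double bond.

The drawing stops there, and I have three open questions. How high is the climb? Where on the path does the transition state lie? Do C8-C4 and C2-O1 form in one go, or one after the other?

I fix the conventions now. Energies are given in electronic energy at B3LYP-D3(BJ)/def2-SVP in the gas phase, unless something else is named, and a barrier is counted from the complex of the two partners. Also, charges are IAO charges and bond orders are Wiberg bond orders in the IAO basis.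

I start at the reactant end and walk forward. I watch two contacts, C8-C4 and C2-O1, each with its distance and its bond order. I take a point on the climb and look at them there. At 25% of the stretch of the path in which the bonds change the electronic energy at B3LYP-D3(BJ)/def2-SVP in the gas phase is 9.3 kcal/mol above the complex of the two partners, with C8-C4 at 1.91 Å (bond order 0.42), C2-O1 at 2.79 Å (0.07).

My next question is the height of the top. The calculation gives a 13.1 kcal/mol barrier in electronic energy above the complex of the two partners at B3LYP-D3(BJ)/def2-SVP in the gas phase. Beside it stands a 13.0 kcal/mol barrier in electronic energy above the complex of the two partners at ωB97M-V/def2-TZVP//B3LYP-D3(BJ)/def2-SVP in the gas phase.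

Where does that top lie? The transition state comes at 47% of the stretch of the path in which the bonds change. Judged by how far the bond changes have come, the transition state is central.

I go on along the path and look at the same two contacts once more. At 50% of the stretch of the path in which the bonds change the electronic energy at B3LYP-D3(BJ)/def2-SVP in the gas phase is 13.0 kcal/mol above the complex of the two partners, with C8-C4 at 1.60 Å (bond order 0.78), C2-O1 at 2.38 Å (0.19). The point at 50% of that stretch is not the path's end: its energy stands 47.4 kcal/mol above the minimum at the product end of the path. The whole step comes to a reaction energy of -34.4 kcal/mol in electronic energy between the minima at the two ends of the path at B3LYP-D3(BJ)/def2-SVP in the gas phase.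

Do the bonds change in one go or in separate stages? Along the path the bonds change in one stage. Which of C8-C4 and C2-O1 has come further at the transition state? C8-C4 is further along than C2-O1 at the transition state. And over the whole path? Along the path C2-O1 lags behind C8-C4.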